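Reading the reacting atoms off the drawing: `[H]/[N:2]=[N:9]/[N:8](C)[C:4](=O)O` is an open chain of three nitrogens, N2, N9 and N8, with no formal charges. N8, at one end of the chain, carries a methyl group and the carboxyl carbon C4, and C4 holds a carbonyl oxygen and a hydroxyl group. N9, in the middle, has a double bond to N2 and a single bond to N8, and it carries no group of its own. N2, at the other end, bears a hydrogen. The product as drawn is `[H]/[N:2]=[N+:9](\[C:4](=O)O)[N-:8]C`. What changes in this step is this: a carbon-nitrogen bond forms and a carbon-nitrogen bond breaks; the class of this step holds steps that start from one molecule, taken from two public data sets and computed anew, that share one pattern of such changes with it. For the class it counts which bonds change and which of them share an atom, nothing else in the molecule; no member has more than 9 non-hydrogen atoms.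

C4 is the atom shared by both changing bonds. In the reactant, C4 and N9 are one atom apart, with N8 between them. N8-C4 breaks and C4-N9 forms in the same step, and there is one molecule on each side of the arrow. New in the product is the bond from N9 to the carboxyl carbon: N9 now bears the carboxyl group and a formal positive charge. N8 now bears the methyl group and a formal negative charge, and these two charged nitrogens are direct neighbours.

In this class one molecule passes through the saddle point; level, geometries and harmonic frequencies: B3LYP-D3(BJ)/def2-SVP, gas phase; both barriers count from the minimum at the reactant end of the path. The zero-point energy is the vibrational energy left at absolute zero; the saddle point's share less the starting point's is added to the electronic barrier. A correction of -2.2 kcal/mol leads from this step's barrier of 60.7 kcal/mol in electronic energy to 58.5 kcal/mol with zero-point energy. Four in five of 49 counted steps of the class show a correction from -3.1 kcal/mol to -1.4 kcal/mol, median -2.2 kcal/mol; this step's correction lies inside that range. To estimate a further step of this class, take 2.2 kcal/mol off its electronic barrier and expect to be within 0.9 kcal/mol, as for at least four in five counted steps. Here: 58.5 kcal/mol with the median correction, 58.5 kcal/mol by the calculation: 0.0 kcal/mol apart, inside the margin.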